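The forecaster could see the structures, the bonds that change, the level and the medium, and no number of the calculation. The step as drawn is `Brc1ccc([C@@H:2]([CH2:4][CH:6]=[CH2:1])[CH:3]=[CH2:9])cc1>>Brc1ccc(/[CH:2]=[CH:3]/[CH2:9][CH2:1][CH:6]=[CH2:4])cc1`.

The step drawn here, read from left to right, is a Cope rearrangement.

On the drawing, C2 carries the bromophenyl group and stands at one end of the bond that is lost. C4-C2 breaks and C1-C9 forms. C6-C4 rises to a double bond and C2-C3 rises to a double bond, while C1-C6 drops to a single bond and C3-C9 drops to a single bond.

What would a reader of these structures alone say of the barrier and the transition state? The forecaster reasoned that a boat of the six carbons would be dearer than the natural chair. It reasoned that the aryl group on C2 would stabilise radical-like character at that carbon, and it thought this would trim the barrier somewhat. It pictured two weakly interacting allyl fragments with both partial bonds long. The forecaster concluded that C1-C9 should be slightly longer than C4-C2, since the aryl-bearing end should let the breaking bond loosen early while the new bond would still be far from formed. It judged that the bond changes would be balanced and that the transition state would be central.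

What does the saddle point look like? The optimised structure shows a single imaginary frequency of 430i cm-1. Its reacting atoms form a ring of six atoms, and that ring is a boat, laid out roughly as in the boat form of cyclohexane.

How long are the two partial bonds? At the saddle point the forming bond appears with C1-C9 measuring 2.35 Å at the transition state. The forecast of 2.35 Å for C1-C9 came out exactly right, which counts as a hit.

The breaking bond begins with C4-C2 measuring 1.56 Å at the reactant end of the path, and the saddle point has C4-C2 measuring 2.28 Å at the transition state. The forecast of 2.25 Å for C4-C2 came out 0.03 Å too short, which counts as a hit.

How high is the climb to this geometry? Unless something else is named, barriers are counted from the minimum at the reactant end of the path and given in electronic energy, in the gas phase, at ωB97M-V/def2-TZVP//B3LYP-D3(BJ)/def2-SVP.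

Does the medium move it? At B3LYP-D3(BJ)/def2-SVP, in electronic energy, the SMD (solvation model based on density) continuum model of toluene in place of the gas phase moves the barrier, counted from the reactant at its lowest located minimum, by 0.4 kcal/mol: the two values count as about the same. At B3LYP-D3(BJ)/def2-SVP, in electronic energy, the SMD (solvation model based on density) continuum model of acetonitrile in place of the gas phase moves the barrier, counted from the reactant at its lowest located minimum, by 0.5 kcal/mol: the two values count as about the same.

Next comes the choice of functional and basis set. With the saddle point and the minima on both sides kept as optimised at B3LYP-D3(BJ)/def2-SVP, the barrier in electronic energy above the minimum at the reactant end of the path in the gas phase comes to 33.9 kcal/mol at B3LYP-D3(BJ)/def2-SVP, 35.4 kcal/mol at B3LYP/6-31G(d), 37.5 kcal/mol at PBE0-D3(BJ)/def2-SVP, 42.8 kcal/mol at ωB97X-D/def2-TZVP and 43.2 kcal/mol at ωB97M-V/def2-TZVP. The blind forecast of 36.0 kcal/mol for the barrier in electronic energy above the minimum at the reactant end of the path at ωB97M-V/def2-TZVP//B3LYP-D3(BJ)/def2-SVP in the gas phase came out 7.2 kcal/mol too low.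

What separates the two ends of the path? The calculation arrives at a -4.0 kcal/mol reaction energy at ωB97M-V/def2-TZVP//B3LYP-D3(BJ)/def2-SVP in the gas phase, in electronic energy, between the minima at the two ends of the path.

How far have the bonds come at the saddle point? Charges are IAO charges and bond orders are Wiberg bond orders in the IAO basis, at B3LYP-D3(BJ)/def2-SVP. The two bonds that form and break stand with C1-C9 with a bond order of 0.32 at the transition state and C4-C2 with a bond order of 0.35. On the side of C4 and C2 the saddle point has C6-C4 with a bond order of 1.47 and C2-C3 with a bond order of 1.39. On the side of C1 and C9 come C1-C6 with a bond order of 1.51 and C3-C9 with a bond order of 1.55.

C1-C9 has covered 33% of the way to its product bond order, and C4-C2 has covered 63% of the way to its product bond order. At the transition state, C1-C9 is less advanced than C4-C2. Turning to the motion across the saddle, of the stretching of the two forming and breaking bonds in the imaginary mode, C1-C9 makes up 53%. As for the course of the change, along the path the bonds change in one stage.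

The two forming and breaking bonds have made 48% of their change in bond order on average at the transition state, with a synchronicity of 0.68 at the transition state. The blind forecast that the transition state would be central holds: this is a central transition state.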